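In the step `[H]/N=[CH:4]\[C:7](=[O:8])/[C:5](C)=[CH:1]/N>>[H]/N=[CH:4]\[CH:1](N)[C:5](C)=[C:7]=[O:8]`, which bonds have to be made and broken?

C4-C1 has to be made and C7-C4 has to be broken. A class here gathers steps in which the same bonds change; in this step a carbon-carbon bond forms, a carbon-carbon bond breaks, a carbon-carbon single bond becomes a double bond and a carbon-carbon double bond becomes a single bond; its fellow members are steps that start from one molecule, from two public data sets, recomputed here. The sorting looks at the changing bonds and at which of them share an atom, at nothing beyond in the molecule; the members hold up to 10 non-hydrogen atoms.

Start with the reactant, an open-chain ketone. Its carbonyl carbon C7 carries O8 and has two carbon neighbours, C4 and C5. C4 bears one hydrogen and a double bond to a nitrogen, and that nitrogen bears one hydrogen. C5 bears a methyl group and a double bond to C1. C1 bears one hydrogen and an amino group. C4 and C1 stand at the two ends of the chain C4, C7, C5, C1, three bonds apart. Along that chain, C7-C5 rises to a double bond and C5-C1 drops to a single bond. At the saddle point, four of the five labelled atoms form a ring and the other labelled atom lies outside it. The product is a ketene: C7 now bears double bonds to C5 and to O8. C1 is now a saturated carbon bearing a hydrogen, the amino group, C4 and C5, and C4 now bears C1 where it bore C7.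

The two barriers told here count from the minimum at the reactant end of the path; in this class one molecule passes through the saddle point; all at B3LYP-D3(BJ)/def2-SVP in the gas phase, the geometries and harmonic frequencies too. At absolute zero the vibrations still hold energy, the zero-point energy; its change up to the saddle point corrects the electronic barrier. This step has an electronic barrier of 65.3 kcal/mol; with zero-point energy it stands at 62.9 kcal/mol: a correction of -2.4 kcal/mol. 812 steps counted for the class: a median correction of -2.6 kcal/mol, four in five between -3.5 kcal/mol and -1.4 kcal/mol; this step's correction lies inside that range. The rule to carry over: electronic barrier less 2.6 kcal/mol gives the barrier with zero-point energy, within 1.2 kcal/mol for at least four in five counted steps. For this step the median correction gives 62.7 kcal/mol, the computed barrier 62.9 kcal/mol: a gap of 0.2 kcal/mol, inside the margin.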